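`CC(=O)[C:6](C)=[N+:2]=[N-:1].N#CC[C:7]#[CH:3]`

Five reacting atoms, C6, N2, N1, C3 and C7, form the ring at the saddle point of this step: `CC(=O)[C:6](C)=[N+:2]=[N-:1].N#CC[C:7]#[CH:3]>>CC(=O)[C@@:6]1(C)[N:2]=[N:1][CH:3]=[C:7]1CC#N`. C6 is the diazo carbon of `CC(=O)[C:6](C)=[N+:2]=[N-:1]`. It carries a methyl group and an acetyl group and is doubly bonded to N2, which is doubly bonded to the terminal N1. N2 bears the formal positive charge and N1 the formal negative one. In `[CH:3]#[C:7]CC#N` the triple bond joins C3, which carries the one alkyne hydrogen, to C7, which carries the cyanomethyl group.

As drawn, from left to right, this step is a 1,3-dipolar cycloaddition of a diazo compound to an alkyne.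

Which bonds must change? C6-C7 and N1-C3 are the two new bonds, and they close the ring of `CC(=O)[C@@:6]1(C)[N:2]=[N:1][CH:3]=[C:7]1CC#N`. C6-N2 drops to a single bond. The triple bond C7-C3 becomes a double bond in the product. At the transition state the carbonyl group on C6 is s-trans: its oxygen lies on the side of its bond to C6 away from the double bond C6-N2.

Where do the structures come from? The saddle point and the minima on both sides were optimised at B3LYP-D3(BJ)/def2-SVP in the gas phase. Those structures serve for everything below, and every other level here is a single point on them.

Three questions are open. How high is the barrier at each level? What reaction energy does each level give? How many kilocalories lie between each single-point barrier and the barrier at the geometry's own level?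

What follows is electronic energy at B3LYP-D3(BJ)/def2-SVP in the gas phase, with each barrier counted from the separated molecules, wherever nothing else is named. The step has an 11.1 kcal/mol barrier above the separated molecules, in electronic energy at B3LYP-D3(BJ)/def2-SVP in the gas phase.

What do the single points give for this same saddle point? The first single point keeps the basis set of the optimisation and gives a 20.4 kcal/mol barrier above the separated molecules, in electronic energy at B3LYP/def2-SVP//B3LYP-D3(BJ)/def2-SVP in the gas phase. The second keeps the functional of the optimisation, has another basis set and gives a 14.6 kcal/mol barrier above the separated molecules, in electronic energy at B3LYP-D3(BJ)/def2-TZVP//B3LYP-D3(BJ)/def2-SVP in the gas phase. The third has another functional and another basis set as well, and it gives a 14.8 kcal/mol barrier above the separated molecules, in electronic energy at M06-2X/6-311+G(d,p)//B3LYP-D3(BJ)/def2-SVP in the gas phase.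

Now the two ends of the step, the reactants on one side and the product on the other. The geometry's own level gives a reaction energy of -49.7 kcal/mol between the separate, relaxed molecules of the two sides, in electronic energy at B3LYP-D3(BJ)/def2-SVP in the gas phase. The first single point gives a reaction energy of -41.4 kcal/mol between the separate, relaxed molecules of the two sides, in electronic energy at B3LYP/def2-SVP//B3LYP-D3(BJ)/def2-SVP in the gas phase. The second has a reaction energy of -43.6 kcal/mol between the separate, relaxed molecules of the two sides, in electronic energy at B3LYP-D3(BJ)/def2-TZVP//B3LYP-D3(BJ)/def2-SVP in the gas phase. The third has a reaction energy of -50.2 kcal/mol between the separate, relaxed molecules of the two sides, in electronic energy at M06-2X/6-311+G(d,p)//B3LYP-D3(BJ)/def2-SVP in the gas phase.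

That leaves the distance of each single-point barrier from the barrier at the geometry's own level, taken in the same order. In electronic energy in the gas phase, the change from B3LYP-D3(BJ)/def2-SVP to B3LYP/def2-SVP//B3LYP-D3(BJ)/def2-SVP raises the barrier, counted from the separated molecules, by 9.3 kcal/mol. For the second single point, in electronic energy in the gas phase, the change from B3LYP-D3(BJ)/def2-SVP to B3LYP-D3(BJ)/def2-TZVP//B3LYP-D3(BJ)/def2-SVP raises the barrier, counted from the separated molecules, by 3.5 kcal/mol. For the third single point, in electronic energy in the gas phase, the change from B3LYP-D3(BJ)/def2-SVP to M06-2X/6-311+G(d,p)//B3LYP-D3(BJ)/def2-SVP raises the barrier, counted from the separated molecules, by 3.7 kcal/mol.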